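What happens, bond by bond, in `C1C[N+:7]([O-:1])=[CH:8]C1.C[C:3](C)=[CH2:6]>>C[C:3]1(C)[O:1][N:7]2CCC[C@@H:8]2[CH2:6]1`, and how high is the climb?

Start with the groups on the reacting atoms. O1 carries a formal negative charge and sits on N7, which carries a formal positive charge. N7 is double-bonded to C8, C8 bears one hydrogen, and both N7 and C8 lie in the ring. In the other molecule, C3 bears two methyl groups, and C6 is a bare methylene end joined to it by a double bond. The step drawn here, read from left to right, is a 1,3-dipolar cycloaddition of a nitrone to an alkene. Partner A is `[O-:1][N+:7]1=[CH:8]CCC1`, which bears O1, N7 and C8, and partner B is `[CH2:6]=[C:3](C)C`, which bears C3 and C6. Two new bonds must form, C8-C6 and O1-C3. C8-N7 drops to a single bond, and C6-C3 drops to a single bond.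

Before any calculation, what would one expect from these structures? The forecaster reasoned that the two methyl groups would hold C3 back and help it carry positive charge. It concluded that O1-C3 would lag behind C8-C6, with the carbon-carbon distance clearly short of the carbon-oxygen distance. It reasoned that the methyl groups would also raise the frontier orbital of partner B, which should favour bonding at the carbon end first. The forecaster judged that partner A should come locked in a suitable geometry and that partner B should be mildly activated. It thought the methyl groups on C3 would add a little cost.

Now go to the transition state. The optimised structure has C8-C6 at 2.14 Å and O1-C3 at 2.14 Å at the transition state. On the carbon-carbon side, the forecast of 2.15 Å for C8-C6 proved 0.01 Å too long, which counts as a hit. The forecast of 2.40 Å for O1-C3 proved 0.26 Å too long. The finished ring has a C8-C6 distance of 1.54 Å at the product end of the path and an O1-C3 distance of 1.46 Å.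

Next, how far along are the bonds? For the progress of each bond, by bond order is meant the Wiberg bond order in the IAO basis, by charge the IAO charge, at B3LYP-D3(BJ)/def2-SVP. The new bonds show C8-C6 with a bond order of 0.42 at the transition state and O1-C3 with a bond order of 0.32. Beside them stand C8-N7 with a bond order of 1.32, C6-C3 with a bond order of 1.47 and O1-N7 with a bond order of 1.22. Put as progress, C8-C6 stands at 43% of its change in bond order, and O1-C3 stands at 35% of its change in bond order. The pair comes to a synchronicity of 0.90 at the transition state. The blind forecast that C8-C6 would be further along than O1-C3 at the transition state has the numbers leaning in its favour: they put C8-C6 ahead, though not by enough on every measure for a firm call. Along the path the bonds change in one stage, and the saddle point is early.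

How high, then, is the climb? For the energies, what follows is electronic energy at PBE0-D3(BJ)/def2-TZVP on geometries from B3LYP-D3(BJ)/def2-SVP in the gas phase, with each barrier counted from the complex of the two partners, wherever nothing else is named. The calculation gives a barrier of 17.9 kcal/mol above the complex of the two partners, in electronic energy at PBE0-D3(BJ)/def2-TZVP//B3LYP-D3(BJ)/def2-SVP in the gas phase. The blind forecast of 15.0 kcal/mol for the barrier in electronic energy above the complex of the two partners at PBE0-D3(BJ)/def2-TZVP//B3LYP-D3(BJ)/def2-SVP in the gas phase proved 2.9 kcal/mol too low.

What does it cost to bend each partner into shape? The electronic distortion energy of partner A at B3LYP-D3(BJ)/def2-SVP in the gas phase, 15.5 kcal/mol, is larger than that of partner B, 10.1 kcal/mol. Against that stands an electronic interaction energy of -17.4 kcal/mol between the two distorted partners at the transition state at B3LYP-D3(BJ)/def2-SVP in the gas phase.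

And where does the step end? The ring closes with a -22.6 kcal/mol reaction energy between the minima at the two ends of the path, in electronic energy at PBE0-D3(BJ)/def2-TZVP//B3LYP-D3(BJ)/def2-SVP in the gas phase.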